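Which bonds have to be made and broken, between which labelled atoms, when the two molecules on the left of this step become the ring on its right: `C/[N:7]=[N+:5](\C)[N-:3]C(=O)C(F)F.CC(=O)[C:9]#[CH:2]>>CC(=O)[C:9]1=[CH:2][N:7](C)[N:5](C)[N:3]1C(=O)C(F)F`?

As drawn, from left to right, this step is a 1,3-dipolar cycloaddition of an azimine to an alkyne.

Two bonds have to be made: N7-C2 and N3-C9. None is severed outright, and no atom leaves its partner. Start with the left side. The azimine `C/[N:7]=[N+:5](\C)[N-:3]C(=O)C(F)F` is an open chain of three nitrogens, N7, N5 and N3. N7 and N5 are joined by a double bond, N5 and N3 by a single one. N7 carries a methyl group. N5 carries a methyl group and the formal positive charge. N3 carries the formal negative charge and a difluoroacetyl group, attached through its carbonyl carbon. The alkyne `[CH:2]#[C:9]C(C)=O` has its triple bond between C2 and C9. C2 is the terminal carbon and carries one hydrogen, and C9 carries an acetyl group, also attached through its carbonyl carbon. On the right stands `CC(=O)[C:9]1=[CH:2][N:7](C)[N:5](C)[N:3]1C(=O)C(F)F`, one molecule with a ring of five atoms, three nitrogens and two carbons. The new bond N7-C2 joins one end of the nitrogen chain to the hydrogen-bearing carbon, and the new bond N3-C9 joins the other end to the acetyl-bearing carbon. N7-N5 drops to a single bond. C2-C9 drops to a double bond. The formal charges at N5 and N3 are gone on the product side.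

Reaction energies are differences between the separate, relaxed molecules of the two sides; the comparison is of electronic energies in the gas phase; one set of geometries, optimised at B3LYP-D3(BJ)/def2-SVP, serves both levels. The reaction energy of this step is -71.4 kcal/mol at B3LYP-D3(BJ)/def2-SVP, -58.8 kcal/mol at B3LYP-D3(BJ)/def2-TZVP; that is a shift of +12.6 kcal/mol. Over 413 counted steps of this class, shifts run from +7.8 kcal/mol to +11.4 kcal/mol in eight cases of ten, with a median of +9.5 kcal/mol; this step, one of those counted, lies over that span. As to a further step of the class, add 9.5 kcal/mol to the value at B3LYP-D3(BJ)/def2-SVP, and the result estimates that step's reaction energy at B3LYP-D3(BJ)/def2-TZVP, usually to within 1.9 kcal/mol (how far that span reaches from its median); the margin tells how well the one level can stand in for the other in this class, not how accurate either is. Applied to this step, the rule turns -71.4 kcal/mol into -61.9 kcal/mol (plus 9.5 kcal/mol), against -58.8 kcal/mol at B3LYP-D3(BJ)/def2-TZVP; the two values lie 3.1 kcal/mol apart, outside the margin.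

How often such an estimate holds was counted on some computed cases of the class; for further cases it may hold less often.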